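`Br[C:7]#[N+:3][O-:5].COC(=O)C1=CC(=O)[CH:8]=[CH:4]C1=O`

Start with the bonds to be made and broken at C7, C4, O5 and C8, in the step as drawn: `Br[C:7]#[N+:3][O-:5].COC(=O)C1=CC(=O)[CH:8]=[CH:4]C1=O>>COC(=O)C1=CC(=O)[C@H:8]2[O:5][N:3]=[C:7](Br)[C@H:4]2C1=O`. The step drawn here, read from left to right, is a 1,3-dipolar cycloaddition of a nitrile oxide to an alkene.

On the left stand two molecules. The first, `Br[C:7]#[N+:3][O-:5]`, is bromonitrile oxide: a bromine on C7, C7 tied to N3 by a triple bond, and N3 tied to O5. N3 carries a formal plus charge and O5 a formal minus charge. The second, `COC(=O)C1=CC(=O)[CH:8]=[CH:4]C1=O`, is a quinone: a six-membered carbon ring with two ketone carbonyls opposite each other and two ring double bonds. One of these double bonds is C4-C8, and each of its carbons bears one hydrogen. The other ring double bond has a methyl ester group on one of its carbons. C4 stands next to the ring carbonyl whose other neighbour bears that ester group, and C8 stands next to the second ring carbonyl.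

On the right stands one molecule, `COC(=O)C1=CC(=O)[C@H:8]2[O:5][N:3]=[C:7](Br)[C@H:4]2C1=O`. Two bonds form: C7-C4 joins the bromine-bearing carbon to the quinone ring, and O5-C8 joins the oxygen to the ring as well. C7-N3 drops from a triple to a double bond, and C4-C8 drops to a single bond. No atom leaves its partner, and the product has no formal charges on N3 and O5. The new ring has five atoms, running C4, C7, N3, O5, C8, and it shares the C4-C8 edge with the six-membered ring. C4 and C8 are drawn as stereocentres, each with its hydrogen.

Both levels are run on one set of geometries, from B3LYP-D3(BJ)/def2-SVP; each reaction energy is taken between the separate, relaxed molecules of the two sides; the energies are electronic, in the gas phase. For this step the calculation gives a reaction energy of -43.7 kcal/mol at M06-2X/def2-TZVP and of -48.6 kcal/mol at ωB97M-V/def2-TZVP; the shift is -4.9 kcal/mol. Within the class, over 1,539 counted steps, shifts run from -5.1 kcal/mol to -3.3 kcal/mol in eight cases of ten, with a median of -4.3 kcal/mol; this step is among those counted and lies inside that span. For a further step in this class, the reaction energy at ωB97M-V/def2-TZVP is estimated as the one at M06-2X/def2-TZVP less 4.3 kcal/mol, with a margin of 1.0 kcal/mol (how far the span above reaches from its median); the margin tells how well the one level can stand in for the other in this class, not how accurate either is. For this step the rule yields -43.7 kcal/mol less 4.3 kcal/mol, that is -48.0 kcal/mol; the value computed at ωB97M-V/def2-TZVP is -48.6 kcal/mol; 0.6 kcal/mol apart, inside the margin.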